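`[Rh+2:1]<-1<-2<-3<-4([O:5]C(=[O:4])C(C)(C)C)(<-[c]5([c]1(C)[c-]2(C)[c]4([c]35C)C)C)<-[n:2]1c(-c2[cH:6]cccc2)sc(n2nccc12)=O`

The organic partner is a phenyl ring on a fused heterocycle, and it sits on Rh1 through the ring nitrogen N2. The heterocycle carbon that bears the phenyl lies between N2 and a sulfur. The same ring holds a carbonyl and shares an edge with a pyrazole ring. Here is the step in front of me. `[Rh+2:1]<-1<-2<-3<-4([O:5]C(=[O:4])C(C)(C)C)(<-[c]5([c]1(C)[c-]2(C)[c]4([c]35C)C)C)<-[n:2]1c(-c2[cH:6]cccc2)sc(n2nccc12)=O>>[Rh+2:1]<-1<-2<-3<-4<-5([c:6]6c(-c7[n:2]1c1ccnn1c(s7)=O)cccc6)(<-[O:5]=C(C(C)(C)C)[OH:4])<-[c]1([c-]5(C)[c]4(C)[c]2([c]13C)C)C`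

At the start Rh1 bears pentamethylcyclopentadienyl and pivalate. The pivalate holds through O5, and O4 is its free oxygen. I find H6 on C6, the ortho carbon of the phenyl. Both energies and geometries were computed with OrbMol v2 (a neural network potential). As drawn, Rh1-C6 and H6-O4 form, and C6-H6 breaks. The step is a carbon-hydrogen cleavage at rhodium in which a bound carboxylate takes the hydrogen. The complex is a singly charged cation, taken without a counterion. This is one step of the cycle, from a complex treated as already formed. Opening the carboxylate chelate comes before this step and is not in the barrier.

The forecaster saw the structures, the kind of step and a remark on the starting form, and no number. It read a trivalent rhodium and a concerted, base-assisted cleavage, running through a ring of the metal, O5, the carboxyl carbon, O4, H6 and C6. It counted as costs the loss of some chelating or weak arene contact from the starting minimum, the turn of the aryl ring toward coplanarity with the forming metallacycle, and some crowding from the methylated ring. It counted as help the strongly electrophilic cationic metal, the electron-poor heterocycle that made the ortho hydrogen somewhat acidic, and the fairly strong internal base, and it settled on a moderate barrier. It pictured a fairly central saddle point, with the proton in flight between C6 and O4 and the new metal-carbon bond almost complete. It judged the finish slightly uphill, since ring strain and the lost ionic attraction of the carboxylate outweighed the strong metal-aryl bond.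

Now I open the calculation. OrbMol v2 imitates ωB97M-V/def2-TZVPD; a small network taught at this level on like steps corrected its electronic energies. I take the energies first. The scale is gas-phase electronic energy, from the starting minimum. The computation yields a 5.5 kcal/mol barrier. One starting conformer lies behind the barrier. The forecast of 17.0 kcal/mol for the barrier came out 11.5 kcal/mol too high. The electronic energies include no zero-point energy, while a hydrogen moves in this step. The second minimum sits 11.6 kcal/mol below the first. From that minimum I read a return barrier of 17.1 kcal/mol. The guess of 4.0 kcal/mol for the end minus the start lay 15.6 kcal/mol too high.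

Next come the atoms in motion, and I start with the new metal-carbon bond. Rh1-C6 moves from 2.67 Å at the outset to 2.25 Å at the top and to 2.04 Å at the finish. On Rh1-C6 at the saddle the forecaster named 2.21 Å, which is 0.04 Å too short. Then I follow the hydrogen. At the outset C6-H6 is 1.10 Å, at the top 1.32 Å. For C6-H6 in the transition state the guess stood at 1.35 Å, 0.03 Å too long. At the top H6-O4 is 1.34 Å, at the finish 0.98 Å. The angle C6-H6-O4 measures 163° at the top.

At the finish O4 carries the former H6 as a hydroxyl, and O5 remains on Rh1 as a carbonyl oxygen. Rh1-O5 reads 2.09 Å at the top, against 2.03 Å at the outset and 2.17 Å at the finish. The angle O5-Rh1-C6 is 101° at the top. I trace the new ring: Rh1, N2, the heterocycle carbon, the phenyl carbon attached to it, and C6. Rh1-N2 is 2.15 Å at the outset, 2.13 Å at the top and 2.12 Å at the finish. At the top the angle N2-Rh1-C6 is 76°, at the finish 78°.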